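The groups on the reacting atoms can be read straight off the drawing: `COc1cccc(/[CH:1]=[CH:7]/[CH2:5][N:9]=[N+:4]=[N-:8])c1>>COc1cccc([C@H:1]([CH:7]=[CH2:5])[N:8]=[N+:4]=[N-:9])c1`. The step drawn here, read from left to right, is a [3,3]-sigmatropic shift of an allylic azide (Winstein rearrangement). On the left stands an open-chain allylic azide. C1 carries one hydrogen and a benzene ring with a methoxy group meta to the chain, and it is joined to C7 by a double bond drawn E. C7 carries one hydrogen and links to C5, a methylene carbon. The azide group hangs from C5 through N9; N4 is its central nitrogen, with the formal plus charge, and N8 is its outer end, with the formal minus charge. On the right stands an isomer with the azide group on C1. C1 now carries four different groups, namely the aryl ring, a hydrogen, the azide group and a vinyl group, and it is drawn with a defined configuration. In that vinyl group, C5 is the terminal carbon. The new bond is N8-C1, and N9-C5 is lost. C7-C1 drops to a single bond, and C5-C7 rises to a double bond. In the product's azide group, N8 is the nitrogen on carbon and N9 is the outer end, with the formal minus charge. All energies are electronic energies in the gas phase; a reaction energy is the difference between the reactant and the product, each at its lowest located minimum; one set of geometries, optimised at B3LYP-D3(BJ)/def2-SVP, serves both levels. This step's reaction energy is 3.5 kcal/mol at B3LYP-D3(BJ)/def2-SVP and 1.8 kcal/mol at ωB97M-V/def2-TZVP, a shift of -1.7 kcal/mol. In this class, with 108 steps counted, the same change of level shifts the reaction energy by -1.6 kcal/mol in the median, by -2.5 kcal/mol to -0.5 kcal/mol in eight of ten; this step, one of those counted, lies inside that span. For a further step of this class, its reaction energy at B3LYP-D3(BJ)/def2-SVP less 1.6 kcal/mol stands for the one at ωB97M-V/def2-TZVP; the margin is 1.1 kcal/mol (how far the span above reaches from its median); the margin tells how well the one level can stand in for the other in this class, not how accurate either is. Applied to this step, the rule turns 3.5 kcal/mol into 1.9 kcal/mol (less 1.6 kcal/mol), against 1.8 kcal/mol at ωB97M-V/def2-TZVP; 0.1 kcal/mol apart, inside the margin.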